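`C[C:3]1=[C:7](OC(F)(F)F)[C@H:8]2CC[C@@H:6]1[C:5]2=[O:2]>>C[C:3]1=[CH:6]CC[CH:8]=[C:7]1OC(F)(F)F.[C-:5]#[O+:2]`

`C[C:3]1=[C:7](c2cccc(F)c2)[C@@H:8]2CC[C@H:6]1[C:5]2=[O:2]>>C[C:3]1=[CH:6]CC[CH:8]=[C:7]1c1cccc(F)c1.[C-:5]#[O+:2]`

Taken from left to right as drawn, the one reaction is a cheletropic loss of carbon monoxide from a cyclic ketone to a diene and so is the other.

The single change between the two structures lies at C7: the trifluoromethoxy member carries a trifluoromethoxy group there, the 3-fluorophenyl member a 3-fluorophenyl group. In each reaction the left-hand side is one molecule, a bicyclic ketone in which a carbonyl bridge spans a six-membered carbon ring. The right-hand side is two molecules, a diene on that six-membered ring and carbon monoxide. On the left-hand side the bridge carbon C5 is bonded to C8 and to C6; on the right-hand side C8-C5 and C6-C5 are gone, and C5 and O2 stand as carbon monoxide, with C5-O2 drawn as a triple bond where the ketone has a double bond. Within the ring, C7-C3 drops to a single bond, while C8-C7 and C3-C6 each rise to a double bond. On each side of both reactions the changed group is bonded directly to C7, through its oxygen in the trifluoromethoxy member and through a ring carbon in the 3-fluorophenyl member. C7 is itself an atom whose bonds change, as an end of both C7-C3 and C8-C7. It is also next to C8, an end of the broken bond C8-C5, and on the left-hand side C7 and C5 are two bonds apart, by way of C8.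

A reaction energy is, for both members, the difference between the separate, relaxed molecules of the two sides, left-hand side subtracted from right-hand side; which member has the lower, that is the more negative, reaction energy is said only for differences above 1.0 kcal/mol; reactants and products keep their gas-phase structures, and the solvent model is applied to these in a single-point calculation; only the medium changes; the reaction energies stay electronic and at B3LYP-D3(BJ)/def2-SVP.

In the gas phase, 10.6 kcal/mol is computed as the reaction energy of the trifluoromethoxy member, 14.1 kcal/mol as that of the 3-fluorophenyl member; the two differ by 3.5 kcal/mol, with the trifluoromethoxy member the lower.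

Taken in a conductor-like polarizable continuum model of acetonitrile, the reaction energy is 12.3 kcal/mol in the trifluoromethoxy member's case and 16.6 kcal/mol in the 3-fluorophenyl member's; the two differ by 4.3 kcal/mol, with the trifluoromethoxy member the lower.

On paper, the 3-fluorophenyl member's reaction forwards and the trifluoromethoxy member's backwards add up to an exchange, whose energy is the 3-fluorophenyl member's reaction energy less the trifluoromethoxy member's.

As the medium changes, the trifluoromethoxy member's reaction energy shifts by +1.7 kcal/mol, the 3-fluorophenyl member's by +2.5 kcal/mol; the difference between the two changes by 0.8 kcal/mol, from +3.5 kcal/mol to +4.3 kcal/mol.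

The count for this class covers 320 pairs built from 264 reactions: by size, reaction energies shift by 2.3 kcal/mol in the median and differences change by 0.4 kcal/mol; eight in ten differences change by no more than 0.9 kcal/mol; of 192 pairs with a lower member in the gas phase, that member is still the lower in the conductor-like model of acetonitrile in 175, the other one in none, and the call is too close in 17; that count includes this pair.

On a further pair from this class, carry the difference in the gas phase over unchanged; eight times out of ten the difference in the conductor-like model of acetonitrile lies within 0.9 kcal/mol of that; of the 192 ranked pairs the ranking survives in 175; for a single reaction energy the median shift is 2.3 kcal/mol, two times the difference's 0.4 kcal/mol or more; what is measured is the change of medium, not the error of the continuum model.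

The rule, applied to this pair, misses by 0.8 kcal/mol, within the 0.9 kcal/mol allowed; in the gas phase as in the conductor-like model of acetonitrile, the lower reaction energy belongs to the trifluoromethoxy member.

How often such an estimate holds was counted on some computed cases of the class; for further cases it may hold less often.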